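`CC(C)(C)[C@H:9]1[CH:4]=[CH:5][CH2:3][O:6][C:7]1=O>>CC(C)(C)/[CH:9]=[CH:4]\[CH:5]=[CH2:3].O=[C:7]=[O:6]`

`O=[C:7]1[O:6][CH2:3][CH:5]=[CH:4][C@H:9]1c1ccncc1>>O=[C:7]=[O:6].c1cc(/[CH:9]=[CH:4]\[CH:5]=[CH2:3])ccn1`

As drawn, from left to right, either reaction is a retro-hetero-Diels-Alder loss of carbon dioxide from a 3,6-dihydro-2-pyranone to a diene.

Same in both: the ring. Six atoms, running C9, C4, C5, C3, O6, C7, and closed from C7 back to C9. It is a cyclic ester: C7 is the carbonyl carbon, carrying its oxygen outside the ring and bound to O6 inside it. C4-C5 is the one carbon-carbon double bond of the ring as drawn, C3 is a methylene, and C9 is a stereocentre with one hydrogen.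

The bond changes are also the same for the tert-butyl member and the 4-pyridyl member. C9-C7 breaks and C3-O6 breaks. No new bond forms between separate atoms. C9-C4 rises to a double bond, C5-C3 rises to a double bond, O6-C7 rises to a double bond, and C4-C5 drops to a single bond.

The one change is the group on C9. The tert-butyl member has a tert-butyl group there, attached through its quaternary carbon. The 4-pyridyl member has a pyridine ring, attached through the carbon opposite the ring nitrogen. In both, the group stands directly on an atom that loses a bond, C9-C7.

Products: carbon dioxide, made of C7, O6 and the carbonyl oxygen, plus a diene with the chain C9-C4-C5-C3, a methylene end at C3 and the group still on C9.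

The kind of energy and the medium stay the same throughout: electronic energy, in the gas phase; either member's barrier starts from the reactant at its lowest located minimum; gaps of 1.0 kcal/mol or less are left uncalled; the energies at both levels rest on the geometries optimised at B3LYP-D3(BJ)/def2-SVP.

At M06-2X/def2-TZVP the calculation gives 57.1 kcal/mol for the tert-butyl member and 48.2 kcal/mol for the 4-pyridyl member; between the two lies a gap of 8.9 kcal/mol, the 4-pyridyl member being the lower.

At ωB97M-V/def2-TZVP, the tert-butyl member has a barrier of 55.7 kcal/mol and the 4-pyridyl member one of 47.4 kcal/mol; the gap is 8.3 kcal/mol, and the lower barrier is the 4-pyridyl member's.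

The change from M06-2X/def2-TZVP to ωB97M-V/def2-TZVP moves the tert-butyl member's barrier by -1.4 kcal/mol and the 4-pyridyl member's by -0.8 kcal/mol: the gap (the 4-pyridyl member's barrier less the tert-butyl member's) goes from -8.9 kcal/mol to -8.3 kcal/mol and so moves by 0.6 kcal/mol.

Taking the counted pairs of the class together, 387 pairs of 306 reactions, a barrier's move has a median size of 1.5 kcal/mol, a gap's move one of 0.2 kcal/mol, and eight of ten gaps move by no more than 0.4 kcal/mol; counted over the 255 pairs whose gap is called at M06-2X/def2-TZVP: the same order at ωB97M-V/def2-TZVP in 243, the other order in none, too close to call in 12; this pair is among those counted.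

When a further pair of the class is taken up, carry the gap over from M06-2X/def2-TZVP to ωB97M-V/def2-TZVP unchanged and allow 0.4 kcal/mol, which covers eight cases of ten; the barriers themselves move at least twice as far: 1.5 kcal/mol in the median against 0.2 kcal/mol; what is counted is what the change of level does to a pair's gap, not the error of either level.

The gap of this pair moves by 0.6 kcal/mol, which lies beyond the 0.4 kcal/mol that covers eight cases of ten; the 4-pyridyl member has the lower barrier at M06-2X/def2-TZVP and at ωB97M-V/def2-TZVP alike: the order holds.

How often such an estimate holds was counted on some computed cases of the class; for further cases it may hold less often.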